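The two reactions share one diene, `C[C:7]1=[CH:4][CH:2]=[CH:1]C1`, whose methyl group stands on C7, a terminus of the diene. Its partner is an aldehyde: `O=CC(F)(F)F` in the trifluoromethyl member and `CC=O` in the methyl member. The reaction of the trifluoromethyl member is `C[C:7]1=[CH:4][CH:2]=[CH:1]C1.FC(F)(F)[CH:6]=[O:3]>>C[C@@:7]12C[C@@H:1]([CH:2]=[CH:4]1)[O:3][C@H:6]2C(F)(F)F`. The group that varies sits on C6, the carbonyl carbon, and C6 is itself a reacting atom that gains a bond to C7. The oxygen O3 gains a bond to C1. Two bonds form, C7-C6 and C1-O3, and the reacting atoms make a ring of six atoms, endo in both members.

What should the group on C6 do? From the structures one would expect the methyl group to feed electron density into the carbonyl and make it a poor partner for a neutral diene. The forecaster argued that the three fluorines would withdraw electron density from C6 and make it much more electrophilic. It expected the trifluoromethyl member to have the lower barrier, and it guessed a figure for the gap.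

The level is ωB97M-V/def2-TZVP//B3LYP-D3(BJ)/def2-SVP in the gas phase and the energies are given in electronic energy, unless something else is named; a barrier is counted from the separated molecules. The blind forecast that the trifluoromethyl member would have the lower barrier holds: the barrier in electronic energy above the separated molecules at ωB97M-V/def2-TZVP//B3LYP-D3(BJ)/def2-SVP in the gas phase for the trifluoromethyl member, 10.5 kcal/mol, is lower than that for the methyl member, 21.3 kcal/mol. As for the size of the gap, the blind forecast of 8.0 kcal/mol for the gap by which the trifluoromethyl member would lie below the other, both barriers taken in electronic energy above the separated molecules at ωB97M-V/def2-TZVP//B3LYP-D3(BJ)/def2-SVP in the gas phase, came out 2.8 kcal/mol too small. Between the two members, the barrier in electronic energy above the separated molecules at ωB97M-V/def2-TZVP//B3LYP-D3(BJ)/def2-SVP in the gas phase of the trifluoromethyl member lies 10.8 kcal/mol below that of the methyl member.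

What do the two transition states look like? Start where the group stands, at C6 and the bond it gains. Bond orders are Wiberg bond orders in the IAO basis and charges are IAO charges, at B3LYP-D3(BJ)/def2-SVP. For C7-C6 and for three of the reacting atoms, the two members are about the same in the share of its change in bond order that C7-C6 has made, the charge on C7, the charge on C1 and the charge on O3, all at the transition state. That leaves C6 itself, the atom that carries the group. The charge on C6 at the transition state of the methyl member, 0.15 e, is more positive than that at the transition state of the trifluoromethyl member, 0.09 e.

How far has the other new bond come? C1-O3 joins the oxygen to the other diene terminus. The share of its change in bond order that C1-O3 has made at the transition state of the trifluoromethyl member, 34%, is smaller than that at the transition state of the methyl member, 41%.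

Where on the path do the two saddle points stand? The transition state is central in both members.

The step ends in the products `C[C@]12C=C[C@H](C1)O[C@H]2C(F)(F)F` and `C[C@@H]1O[C@@H]2C=C[C@@]1(C)C2`. The reaction energy in electronic energy between the separate, relaxed molecules of the two sides at ωB97M-V/def2-TZVP//B3LYP-D3(BJ)/def2-SVP in the gas phase for the methyl member, -10.9 kcal/mol, is higher than that for the trifluoromethyl member, -19.9 kcal/mol.

One last question is how far the effect hangs on the level. The barrier in electronic energy above the separated molecules at B3LYP-D3(BJ)/def2-SVP in the gas phase for the trifluoromethyl member, 6.1 kcal/mol, is lower than that for the methyl member, 17.9 kcal/mol.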